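`C[CH:5](C)[C:1](=[O:6])[N-:2][N+:7](C)(C)C`

A: Start at the acyl carbon C1. It holds the oxygen O6, the formally negative nitrogen N2, and the isopropyl carbon C5 with its two methyl groups. Next to N2 stands N7, formally positive, with three methyl groups of its own.

B: Write the step out.

A: `C[CH:5](C)[C:1](=[O:6])[N-:2][N+:7](C)(C)C>>C[CH:5](C)[N:2]=[C:1]=[O:6].C[N:7](C)C`

B: The step drawn here, read from left to right, is a Curtius-type rearrangement of an N-acyl aminimide, the carbon group passing from the acyl carbon to nitrogen as the tertiary amine leaves.

A: From the drawing, C5-N2 forms, and C5-C1 and N2-N7 break. C1-N2 rises to a double bond. The right side shows an isocyanate and trimethylamine.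

B: What would one expect from the structures alone?

A: The forecaster pictured a single motion of C5 onto N2 with the amine departing. The forecaster reasoned that the delocalization of the nitrogen lone pair into the carbonyl would be partly sacrificed on the way up. That sacrifice was expected to be the main cost. The two methyl groups on C5 should help the migration. Trimethylamine should be a reasonable leaving group.

B: And the energy of the whole step?

A: The forecaster argued that poorly compensated charge separation would raise the reactant. Collapse to two neutral molecules should then be clearly favourable.

B: How high is the saddle point, then?

A: What follows is electronic energy at ωB97M-V/def2-TZVP on geometries from B3LYP-D3(BJ)/def2-SVP in the gas phase wherever nothing else is named, with each barrier counted from the reactant at its lowest located minimum. The calculation finds a barrier in electronic energy above the reactant at its lowest located minimum at ωB97M-V/def2-TZVP//B3LYP-D3(BJ)/def2-SVP in the gas phase that comes to 35.3 kcal/mol.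

B: And the forecast for that climb?

A: The blind forecast of 27.0 kcal/mol for the barrier in electronic energy above the reactant at its lowest located minimum at ωB97M-V/def2-TZVP//B3LYP-D3(BJ)/def2-SVP in the gas phase was 8.3 kcal/mol too low.

B: That is the bare electronic figure. What comes next?

A: Zero-point energy is the vibrational energy a molecule keeps even at absolute zero. Including it gives a barrier in electronic energy with zero-point energy above the reactant at its lowest located minimum at ωB97M-V/def2-TZVP//B3LYP-D3(BJ)/def2-SVP in the gas phase that comes to 31.4 kcal/mol.

B: Enthalpy?

A: Here the saddle point stands at a barrier in enthalpy above the reactant at its lowest located minimum at ωB97M-V/def2-TZVP//B3LYP-D3(BJ)/def2-SVP in the gas phase that comes to 32.4 kcal/mol.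

B: And free energy?

A: The harmonic treatment yields a barrier in free energy (harmonic, 1 atm) above the reactant at its lowest located minimum at ωB97M-V/def2-TZVP//B3LYP-D3(BJ)/def2-SVP in the gas phase that comes to 29.8 kcal/mol.

B: What about the low modes?

A: Their treatment yields a barrier in free energy (low modes after Grimme, 1 atm) above the reactant at its lowest located minimum at ωB97M-V/def2-TZVP//B3LYP-D3(BJ)/def2-SVP in the gas phase that comes to 30.1 kcal/mol.

B: Now the standard state.

A: The harmonic figure becomes a barrier in free energy (harmonic, 1 M) above the reactant at its lowest located minimum at ωB97M-V/def2-TZVP//B3LYP-D3(BJ)/def2-SVP in the gas phase that comes to 29.8 kcal/mol. The low-mode figure becomes a barrier in free energy (low modes after Grimme, 1 M) above the reactant at its lowest located minimum at ωB97M-V/def2-TZVP//B3LYP-D3(BJ)/def2-SVP in the gas phase that comes to 30.1 kcal/mol.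

B: Where does the step lead?

A: The path has a reaction energy of -23.2 kcal/mol in electronic energy between the minima at the two ends of the path at ωB97M-V/def2-TZVP//B3LYP-D3(BJ)/def2-SVP in the gas phase. The geometry method shows a reaction energy of -27.8 kcal/mol in electronic energy between the minima at the two ends of the path at B3LYP-D3(BJ)/def2-SVP in the gas phase. The two products have a reaction energy of -16.6 kcal/mol in electronic energy between the separate, relaxed molecules of the two sides at ωB97M-V/def2-TZVP//B3LYP-D3(BJ)/def2-SVP in the gas phase.

B: And the forecast for that end of the step?

A: The blind forecast of -22.0 kcal/mol for the reaction energy in electronic energy between the separate, relaxed molecules of the two sides at ωB97M-V/def2-TZVP//B3LYP-D3(BJ)/def2-SVP in the gas phase was 5.4 kcal/mol too low.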